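Question: how far does the barrier of the step `O=[N+]([O-])[C:8](CCCC/[CH:2]=[CH:7]/[CH:6]=[CH2:1])=[CH2:3]>>O=[N+]([O-])[C@:8]12CCCC[C@H:2]1[CH:7]=[CH:6][CH2:1][CH2:3]2` differ from one level of theory to another when the optimised structures stay the same?

In the reactant `[CH2:1]=[CH:6]/[CH:7]=[CH:2]/CCCC[C:8](=[CH2:3])[N+](=O)[O-]`, C8 carries the nitro group and a double bond to the methylene end C3. The nitrogen of that group bears a formal positive charge and one of its oxygens a formal negative charge. A chain of four methylene groups joins C8 to C2. C2 is double-bonded to C7, C7 is singly bonded to C6, and C6 is double-bonded to the methylene end C1. Two bonds form, C1-C3 and C2-C8. C6-C7 rises to a double bond, while C1-C6, C7-C2 and C3-C8 each drop to a single bond. The product `O=[N+]([O-])[C@@:8]12[CH2:3][CH2:1][CH:6]=[CH:7][C@@H:2]1CCCC2` has two six-membered rings that share C2-C8, and the nitro group stays on C8.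

The step drawn here, read from left to right, is an intramolecular Diels-Alder reaction.

The saddle point and the minima on both sides were optimised at B3LYP-D3(BJ)/def2-SVP in the gas phase, and every other level is a single point on those geometries. What does each other level do to the barrier, and which number stands at each level? Barriers are counted from the reactant at its lowest located minimum; unless something else is named they are given in electronic energy, in the gas phase, at B3LYP-D3(BJ)/def2-SVP.

Begin with the basis set of the geometry's own level: going from B3LYP-D3(BJ)/def2-SVP to B3LYP/def2-SVP//B3LYP-D3(BJ)/def2-SVP, in electronic energy in the gas phase, raises the barrier, counted from the reactant at its lowest located minimum, by 7.1 kcal/mol. A different functional comes next, taken in two basis sets. Going from B3LYP-D3(BJ)/def2-SVP to M06-2X/6-311+G(d,p)//B3LYP-D3(BJ)/def2-SVP, in electronic energy in the gas phase, raises the barrier, counted from the reactant at its lowest located minimum, by 4.2 kcal/mol. In its other basis set, going from B3LYP-D3(BJ)/def2-SVP to M06-2X/6-31G(d)//B3LYP-D3(BJ)/def2-SVP, in electronic energy in the gas phase, raises the barrier, counted from the reactant at its lowest located minimum, by 2.7 kcal/mol. Back on the basis set of the geometry, with a third functional, going from B3LYP-D3(BJ)/def2-SVP to PBE0-D3(BJ)/def2-SVP//B3LYP-D3(BJ)/def2-SVP, in electronic energy in the gas phase, lowers the barrier, counted from the reactant at its lowest located minimum, by 1.3 kcal/mol. A fourth functional, in a basis set of its own, closes the series: going from B3LYP-D3(BJ)/def2-SVP to ωB97X-D/def2-TZVP//B3LYP-D3(BJ)/def2-SVP, in electronic energy in the gas phase, raises the barrier, counted from the reactant at its lowest located minimum, by 8.0 kcal/mol.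

Now the barriers themselves, in the same order. With the saddle point and the minima on both sides kept as optimised at B3LYP-D3(BJ)/def2-SVP, the barrier in electronic energy above the reactant at its lowest located minimum in the gas phase comes to 14.6 kcal/mol at B3LYP-D3(BJ)/def2-SVP, 21.8 kcal/mol at B3LYP/def2-SVP, 18.9 kcal/mol at M06-2X/6-311+G(d,p), 17.3 kcal/mol at M06-2X/6-31G(d), 13.3 kcal/mol at PBE0-D3(BJ)/def2-SVP and 22.7 kcal/mol at ωB97X-D/def2-TZVP.

What reaction energy belongs to each level? The calculation arrives at a -43.2 kcal/mol reaction energy in electronic energy between the separate, relaxed molecules of the two sides at B3LYP-D3(BJ)/def2-SVP in the gas phase. Next comes a -36.8 kcal/mol reaction energy in electronic energy between the separate, relaxed molecules of the two sides at B3LYP/def2-SVP//B3LYP-D3(BJ)/def2-SVP in the gas phase. The second functional brings a -45.9 kcal/mol reaction energy in electronic energy between the separate, relaxed molecules of the two sides at M06-2X/6-311+G(d,p)//B3LYP-D3(BJ)/def2-SVP in the gas phase. Its other basis set brings a -49.2 kcal/mol reaction energy in electronic energy between the separate, relaxed molecules of the two sides at M06-2X/6-31G(d)//B3LYP-D3(BJ)/def2-SVP in the gas phase. The third functional gives a -53.7 kcal/mol reaction energy in electronic energy between the separate, relaxed molecules of the two sides at PBE0-D3(BJ)/def2-SVP//B3LYP-D3(BJ)/def2-SVP in the gas phase. The series ends with a -44.3 kcal/mol reaction energy in electronic energy between the separate, relaxed molecules of the two sides at ωB97X-D/def2-TZVP//B3LYP-D3(BJ)/def2-SVP in the gas phase.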